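`C=[C:8]1C[C:3](O)=[C:6](C)[O:9]1`

The bonds to be made and broken, C3-C8 and C8-O9, are read from the labelled reaction `C=[C:8]1C[C:3](O)=[C:6](C)[O:9]1>>C=[C:8]1C[C:3]1(O)[C:6](C)=[O:9]`. In this step, as in every member of its class, a carbon-carbon bond forms, a carbon-oxygen bond breaks, a carbon-oxygen single bond becomes a double bond and a carbon-carbon double bond becomes a single bond; the members are steps that start from one molecule, all from a public data set and recomputed here. Membership goes by the changing bonds and by which of them share an atom, not by what else the molecule bears; the largest member has 10 non-hydrogen atoms. The reactant is a five-membered ring of four carbons and one oxygen: C8, an unlabelled methylene carbon, C3, C6 and O9, with O9 bonded back to C8. C8 carries a terminal methylene group through an exocyclic double bond and is also bonded to O9 and to the ring methylene carbon. C3 and C6 are the two ends of the carbon-carbon double bond within the ring. C3 bears a hydroxyl group, and C6 bears a methyl group. O9 is an ether oxygen between C6 and C8. The ring methylene carbon stands between C3 and C8, the two atoms of the new bond. In the step, C3-C8 forms, C8-O9 breaks, C6-O9 rises to a double bond and C3-C6 drops to a single bond. At the saddle point, the reacting atoms C3, C6, O9 and C8 form a ring of four atoms. The product has a new three-membered carbon ring made of C3, C8 and the ring methylene carbon. In it, C3 bears the hydroxyl group and an acetyl group, whose carbonyl carbon is C6 and whose carbonyl oxygen is O9, while C8 bears the exocyclic methylene group. One level throughout, B3LYP-D3(BJ)/def2-SVP, geometries and harmonic frequencies included; 298.15 K, an ideal gas at 1 atm; in this class one molecule passes through the saddle point; each barrier is taken from the minimum at the reactant end of the path. A Gibbs free energy of activation adds to the electronic barrier the changes in zero-point energy, thermal enthalpy and, times minus the temperature, entropy. In electronic energy the barrier is 66.7 kcal/mol, in free energy 62.8 kcal/mol: this step's correction comes to -3.9 kcal/mol. One molecule keeps its translation and nearly all its rotation: the entropy term alone comes to -0.9 kcal/mol. Over 79 counted steps of the class: a median correction of -1.8 kcal/mol, -3.5 kcal/mol to -0.3 kcal/mol for four in five; this step's correction lies under that range. Taking 1.8 kcal/mol off the electronic barrier of each of these steps gave the one in free energy to within 1.7 kcal/mol in at least four cases in five: the margin to keep. 66.7 kcal/mol less 1.8 kcal/mol leaves 64.9 kcal/mol; computed: 62.8 kcal/mol; the gap, 2.1 kcal/mol, lies outside the margin.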